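`CC(C)=[S:2].CC(C)[C:9](=[O:6])[O:8][OH:3]`

Student: What does putting a trifluoromethyl group on C9 in place of an isopropyl group do to this oxygen transfer to sulfur?

Tutor: Let us start with the drawing, before any energy comes in. The isopropyl reaction is `CC(C)=[S:2].CC(C)[C:9](=[O:6])[O:8][OH:3]>>CC(C)=[S:2]=[O:3].CC(C)[C:9]([OH:6])=[O:8]`. The sulfur S2 of `CC(C)=[S:2]` takes up O3 of the peroxy acid `CC(C)[C:9](=[O:6])[O:8][OH:3]`. S2-O3 forms, O3-O8 breaks, O3-H3 breaks and H3-O6 forms. The second member uses `[O:6]=[C:9]([O:8][OH:3])C(F)(F)F`, and the sulfur partner stays the same. The varied group stands on C9, and C9 carries O6 and O8. Each of those two oxygens gains or loses a bond in the step, so the change sits right next to reacting atoms.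

From these structures the forecaster reasoned that the trifluoromethyl group would lower the antibonding orbital of O3-O8. It reasoned that this group should also make O3 more electrophilic and stabilize the charge growing on O6 and O8. The forecaster expected the isopropyl group to do the opposite. The forecaster concluded that the trifluoromethyl member would have the lower barrier, and it guessed a figure for the gap.

For the energies from here on, the setting, unless another is named: electronic energy, ωB97M-V/def2-TZVP//B3LYP-D3(BJ)/def2-SVP, the gas phase, with a barrier measured from the separated molecules. As to the direction, the blind forecast that the trifluoromethyl member would have the lower barrier holds: the barrier in electronic energy above the separated molecules at ωB97M-V/def2-TZVP//B3LYP-D3(BJ)/def2-SVP in the gas phase for the trifluoromethyl member, 9.8 kcal/mol, is lower than that for the isopropyl member, 17.3 kcal/mol. The blind forecast of 5.0 kcal/mol for the gap by which the trifluoromethyl member would lie below the other, both barriers taken in electronic energy above the separated molecules at ωB97M-V/def2-TZVP//B3LYP-D3(BJ)/def2-SVP in the gas phase, came out 2.5 kcal/mol too small. Stated from one member to the other, the barrier in electronic energy above the separated molecules at ωB97M-V/def2-TZVP//B3LYP-D3(BJ)/def2-SVP in the gas phase of the isopropyl member lies 7.5 kcal/mol above that of the trifluoromethyl member.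

Now we can go through the two transition states bond by bond. The varied group stands beside O8. The bond to ask about next is O3-O8, and here O3-O8 at the transition state of the isopropyl member, 1.83 Å, is longer than that bond at the transition state of the trifluoromethyl member, 1.74 Å. Over at sulfur, S2-O3 at the transition state of the isopropyl member, 2.17 Å, is shorter than that bond at the transition state of the trifluoromethyl member, 2.29 Å. The hydrogen still sits on O3 in both members: O3-H3 at the transition state of the trifluoromethyl member, 0.99 Å, and that bond at the transition state of the isopropyl member, 1.00 Å, are about the same.

For the progress of the bonds, bond orders are Wiberg bond orders in the IAO basis, at B3LYP-D3(BJ)/def2-SVP. Taking the four bonds as a group, the mean share of their change in bond order that the four forming and breaking bonds have made at the transition state of the isopropyl member, 28%, is larger than that at the transition state of the trifluoromethyl member, 18%. The transition state is early in both members. How evenly do the bonds change? The synchronicity at the transition state of the isopropyl member, 0.66, is larger than that at the transition state of the trifluoromethyl member, 0.43.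

Inside each member the bonds can be compared as well. Looking at the trifluoromethyl member, at the transition state of the trifluoromethyl member, O3-H3 is less advanced than S2-O3, and O3-O8 is further along than O3-H3 at the transition state of the trifluoromethyl member. At the transition state of the trifluoromethyl member, H3-O6 is less advanced than O3-O8. Turning to the isopropyl member, at the transition state of the isopropyl member, S2-O3 is further along than O3-H3, and at the transition state of the isopropyl member, O3-O8 is further along than O3-H3. At the transition state of the isopropyl member, O3-O8 is further along than H3-O6.

At the end of the step, the reaction energy in electronic energy between the separate, relaxed molecules of the two sides at ωB97M-V/def2-TZVP//B3LYP-D3(BJ)/def2-SVP in the gas phase for the trifluoromethyl member, -53.9 kcal/mol, is lower than that for the isopropyl member, -50.2 kcal/mol. That leaves the bond that takes up the hydrogen, and there H3-O6 at the transition state of the isopropyl member, 1.69 Å, is shorter than that bond at the transition state of the trifluoromethyl member, 1.84 Å.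

And the H3-O6 distance at the transition state, how does it go with the barrier in this pair?

In this pair the lower barrier in electronic energy above the separated molecules at ωB97M-V/def2-TZVP//B3LYP-D3(BJ)/def2-SVP in the gas phase goes with the longer H3-O6 distance at the transition state.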